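I read the drawing: `CC(=O)[C:9](COC/[CH:4]=[CH:2]/[CH:6]=[CH2:1])=[CH2:8]>>CC(=O)[C@:9]12COC[C@@H:4]1[CH:2]=[CH:6][CH2:1][CH2:8]2`. C9 carries an acetyl group and a double bond to the methylene end C8. C4 opens a four-carbon chain, C4, C2, C6, C1, with double bonds at C4-C2 and C6-C1. A tether of methylene, oxygen and methylene joins C9 to C4. I commit to the bond changes now. C1-C8 forms. C4-C9 forms. C6-C2 rises to a double bond. C1-C6 drops to a single bond. C2-C4 drops to a single bond. C8-C9 drops to a single bond. The product as drawn has a six-membered carbon ring fused to a five-membered ring that holds the oxygen.

As drawn, from left to right, this step is an intramolecular Diels-Alder reaction.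

The optimised transition state is trans, and s-cis at the carbonyl group. How high does that saddle point stand? Which kind of energy am I quoting? From which zero am I counting? I need a convention before I can quote anything.

Here the level is ωB97M-V/def2-TZVP//B3LYP-D3(BJ)/def2-SVP in the gas phase, energies are told in electronic energy and a barrier is measured from the reactant at its lowest located minimum, save where something else is named. On that footing the step has a 24.6 kcal/mol barrier in electronic energy above the reactant at its lowest located minimum at ωB97M-V/def2-TZVP//B3LYP-D3(BJ)/def2-SVP in the gas phase.

Now I walk through the kinds of energy, one at a time. Zero-point energy comes next, and the step has a 25.5 kcal/mol barrier in electronic energy with zero-point energy above the reactant at its lowest located minimum at ωB97M-V/def2-TZVP//B3LYP-D3(BJ)/def2-SVP in the gas phase. Seen as a shift, going from electronic energy to electronic energy with zero-point energy at B3LYP-D3(BJ)/def2-SVP in the gas phase moves the barrier, counted from the reactant at its lowest located minimum, by 0.9 kcal/mol: the two values count as about the same. Then enthalpy, with a 24.2 kcal/mol barrier in enthalpy above the reactant at its lowest located minimum at ωB97M-V/def2-TZVP//B3LYP-D3(BJ)/def2-SVP in the gas phase. Seen as a shift, going from electronic energy to enthalpy at B3LYP-D3(BJ)/def2-SVP in the gas phase moves the barrier, counted from the reactant at its lowest located minimum, by 0.4 kcal/mol: the two values count as about the same. Free energy is my next stop, and the calculation places a 29.0 kcal/mol barrier in free energy (harmonic, 1 atm) above the reactant at its lowest located minimum at ωB97M-V/def2-TZVP//B3LYP-D3(BJ)/def2-SVP in the gas phase on the step. Seen as a shift, going from electronic energy to free energy (harmonic, 1 atm) at B3LYP-D3(BJ)/def2-SVP in the gas phase raises the barrier, counted from the reactant at its lowest located minimum, by 4.4 kcal/mol.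

The low modes are next. The treatment after Grimme gives each vibration an entropy between that of a harmonic oscillator and that of a free rotor, closer to the rotor the softer the vibration, and it keeps zero-point energy and enthalpy harmonic. With it, I have a 27.7 kcal/mol barrier in free energy (low modes after Grimme, 1 atm) above the reactant at its lowest located minimum at ωB97M-V/def2-TZVP//B3LYP-D3(BJ)/def2-SVP in the gas phase. Seen as a shift, going from electronic energy to free energy (low modes after Grimme, 1 atm) at B3LYP-D3(BJ)/def2-SVP in the gas phase raises the barrier, counted from the reactant at its lowest located minimum, by 3.1 kcal/mol.

The standard state remains. I change it and take a 29.0 kcal/mol barrier in free energy (harmonic, 1 M) above the reactant at its lowest located minimum at ωB97M-V/def2-TZVP//B3LYP-D3(BJ)/def2-SVP in the gas phase. With the Grimme treatment, the step has a 27.7 kcal/mol barrier in free energy (low modes after Grimme, 1 M) above the reactant at its lowest located minimum at ωB97M-V/def2-TZVP//B3LYP-D3(BJ)/def2-SVP in the gas phase.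

Now the starting point of the count. This is one molecule, so there are two ends of one path and no separate partners. The minimum at the reactant end is a starting point of its own. Counted from there, the step has a 20.6 kcal/mol barrier in electronic energy above the minimum at the reactant end of the path at ωB97M-V/def2-TZVP//B3LYP-D3(BJ)/def2-SVP in the gas phase.

Where does the step lead? The ring closure has a reaction energy of -30.4 kcal/mol in electronic energy between the minima at the two ends of the path at B3LYP-D3(BJ)/def2-SVP in the gas phase. The same closure has a reaction energy of -35.0 kcal/mol in electronic energy between the minima at the two ends of the path at ωB97M-V/def2-TZVP//B3LYP-D3(BJ)/def2-SVP in the gas phase.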